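Question: for the rearrangement of `N[C:7](=O)[CH2:9]/[C:4](N)=[CH:8]/O` to `N[C:7](=O)[C:4]1(N)[CH2:9][CH:8]1O`, how high is the barrier, how long are C7-C4 and C9-C7 at the transition state, and where on the path does that transition state lie?

The forecaster pictured the carbamoyl carbon C7 as a bridged migrant at the transition state. It reasoned that C7 would be bonded in part to both C4 and C9. As drawn, the labelled reaction is `N[C:7](=O)[CH2:9]/[C:4](N)=[CH:8]/O>>N[C:7](=O)[C:4]1(N)[CH:8](O)[CH2:9]1`. C9-C7 breaks, C7-C4 forms, C9-C8 forms and closes a three-membered ring in the product, and C4-C8 drops to a single bond.

The forecaster thought that the amino group on C4 and the hydroxyl group on C8 would stabilise the reactant by conjugation, and that this conjugation would be given up in the product. The forecaster argued that the amide carbonyl on C7 could take up some electron density from the bridged migrant, but it judged that this could not make up for the cost of breaking a sigma bond and building a small ring. A very high barrier was therefore expected.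

For the geometry, the forecaster expected C7-C4 to have come a good way toward a bond. It expected C9-C7 to be stretched somewhat beyond that, since it thought that breaking would trail making only slightly in a bridged migrant. The forecaster reasoned that the ring would have to be paid for before the new bonds could give anything back, so it expected a late transition state.

Now the calculation, geometry to begin with. The reacting atoms form a ring of four atoms at the saddle point. The optimised structure has a C7-C4 distance of 1.64 Å at the transition state, against a C7-C4 distance of 1.52 Å at the product end of the path. On this bond, the blind forecast of 2.05 Å for C7-C4 at the transition state is 0.41 Å longer than the calculated value. The bond that has to go shows a C9-C7 distance of 1.52 Å, set beside a C9-C7 distance of 1.54 Å at the reactant end of the path. The blind forecast of 2.15 Å for C9-C7 at the transition state is 0.63 Å longer than the calculated value. The ring-closing contact comes out as a C9-C8 distance of 2.18 Å.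

The height of the saddle point is the next item, and the convention is this: energies are given in electronic energy at ωB97M-V/def2-TZVP//B3LYP-D3(BJ)/def2-SVP in the gas phase, unless something else is named, and a barrier is counted from the minimum at the reactant end of the path. The calculation finds a barrier in electronic energy above the minimum at the reactant end of the path at ωB97M-V/def2-TZVP//B3LYP-D3(BJ)/def2-SVP in the gas phase that comes to 78.8 kcal/mol. Concerning that height, the blind forecast of 62.0 kcal/mol for the barrier in electronic energy above the minimum at the reactant end of the path at ωB97M-V/def2-TZVP//B3LYP-D3(BJ)/def2-SVP in the gas phase lies 16.8 kcal/mol under the calculated value.

What remains is how far the bonds have come. Here by bond order is meant the Wiberg bond order in the IAO basis, by charge the IAO charge, at B3LYP-D3(BJ)/def2-SVP. C7-C4 stands at 73% of its change in bond order at the transition state, and C9-C8 stands at 38% of its change in bond order. C9-C7 stands at 3% of its change in bond order. Breaking thus trails making by more than the slight margin that the forecaster expected. In the computed bond orders, on average the three forming and breaking bonds stand at 38% of their change in bond order. As to the place of the saddle point on the path, the blind forecast that the transition state would be late does not hold: the transition state is early.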